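In `COC(=O)[N-:3]/[N+:4](C)=[N:5]/C.C1C[CH:2]=[CH:6]O1>>COC(=O)[N:3]1[N:4](C)[N:5](C)[C@@H:6]2OCC[C@H:2]12` the bonds to be made are N5-C6 and N3-C2, while the double bonds N5-N4 and C6-C2 each drop to a single bond. As drawn, from left to right, this step is a 1,3-dipolar cycloaddition of an azimine to an alkene. The azimine `C/[N:5]=[N+:4](\C)[N-:3]C(=O)OC` is an open chain of three nitrogens, N3, N4 and N5. N3 carries the formal negative charge and a methoxycarbonyl group, N4 carries the formal positive charge and a methyl group, and N5 carries a methyl group. The alkene `[CH:2]1=[CH:6]OCC1` is a dihydrofuran, a five-membered ring with one oxygen. C6 is the alkene carbon bonded to that oxygen, C2 is the alkene carbon bonded to a ring methylene, and each bears one hydrogen. In the product `COC(=O)[N:3]1[C@H:2]2CCO[C@H:6]2[N:5](C)[N:4]1C` the formal charges are gone. C6 is bonded to the ring oxygen, N5 and C2, and C2 is bonded to N3, C6 and the methylene. The three nitrogens, C6 and C2 make up a new five-membered ring, fused to the oxygen ring along C6-C2, and both carbons are drawn as stereocentres. The level is B3LYP-D3(BJ)/def2-SVP throughout, and the kind of energy is electronic; every structure stays as optimised in the gas phase; a solvent model changes the energy alone; as its zero a barrier has the separated molecules. For this step the calculation gives a barrier of 2.5 kcal/mol in the gas phase and of 5.7 kcal/mol in a conductor-like polarizable continuum model of toluene: a change of +3.2 kcal/mol. In the class as counted, 203 steps, eight of ten shifts lie from +1.0 kcal/mol to +3.5 kcal/mol, around a median of +2.3 kcal/mol; this step belongs to those counted and lies within that span. With a further step of the class in view, add 2.3 kcal/mol to its barrier in the gas phase to estimate the one in the conductor-like model of toluene; the margin on that is 1.3 kcal/mol, the span's greatest distance from the median; what the margin covers is the shift's spread among the counted steps, not a model's error; the margin of this class is larger than half of its median shift (1.3 kcal/mol against 2.3 kcal/mol): in eight of ten counted steps the barrier shifts the same way, by +1.0 kcal/mol at one end and +3.5 kcal/mol at the other. With this step's own numbers the rule reads 2.5 kcal/mol plus 2.3 kcal/mol, or 4.8 kcal/mol; the barrier computed in the conductor-like model of toluene is 5.7 kcal/mol, a distance of 0.9 kcal/mol, inside the margin; had nothing been added, 3.2 kcal/mol would lie between the two. On the same geometries the more reliable ωB97M-V/def2-TZVP gives this step a gas-phase barrier of 10.6 kcal/mol.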